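On seeing the structures, the forecaster thought of a dipole adding across a double bond to close a five-membered ring. The whole step is `[CH2:4]=[O+:3][O-:9].O=[N+]([O-])/[CH:8]=[CH:6]/C1CC1>>O=[N+]([O-])[C@@H:8]1[CH2:4][O:3][O:9][C@H:6]1C1CC1`. To name the players: partner A is `[CH2:4]=[O+:3][O-:9]`, which bears O3, C4 and O9, and partner B is `O=[N+]([O-])/[CH:8]=[CH:6]/C1CC1`, which bears C6 and C8. As drawn, C4-C8 forms and O9-C6 forms. C8 carries the nitro group and C6 carries the cyclopropyl ring.

What would one have to know to guess the barrier from this alone? The forecaster reasoned that the dipole is strongly destabilised and that the nitroalkene should accept electrons readily. It reasoned that the loss of the alkene's pi bond would be compensated soon along the path. The forecaster concluded that the transition state should be early, and that the climb from the separated molecules should be positive. On the lengths, the forecaster argued that the nitro group polarises the alkene, so the carbon end of the dipole should bond more tightly at C8. It expected the oxygen end to trail at C6 and to remain the longer contact of the pair.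

Now the calculation, one question at a time. How long is the carbon-carbon contact at the saddle point, whose shape is endo? The optimised structure has C4-C8 at 2.51 Å at the transition state, against C4-C8 at 1.52 Å at the product end of the path. The blind forecast of 2.20 Å for C4-C8 at the transition state is 0.31 Å shorter than the calculated value.

And the contact from oxygen? Here the geometry shows O9-C6 at 2.37 Å, to be set beside O9-C6 at 1.43 Å at the product end of the path. For this distance, the blind forecast of 2.40 Å for O9-C6 at the transition state is 0.03 Å longer than the calculated value and counts as a hit. The guess that O9-C6 would remain the longer contact of the pair does not hold, however: it is the shorter one.

Lengths say where the atoms stand; how much bonding is there? A convention is needed: by bond order is meant the Wiberg bond order in the IAO basis, by charge the IAO charge, at B3LYP-D3(BJ)/def2-SVP. With it, the bond order of C4-C8 at the transition state, 0.17, and that of O9-C6, 0.18, are about the same. The bonds of the partners themselves can be asked the same thing, and the analysis returns C4-O3 with a bond order of 1.48 at the transition state and C8-C6 with a bond order of 1.59. How much of the whole change is that? The two forming bonds have made 15% of their change in bond order on average. Concerning the place of the saddle point on the path: the blind forecast that the transition state would be early holds: the transition state is early.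

What remains is the height, and a height needs a zero and a method: barriers are counted from the separated molecules; unless something else is named they are given in electronic energy, in the gas phase, at ωB97M-V/def2-TZVP//B3LYP-D3(BJ)/def2-SVP. What does it cost to bend each partner into shape, and what comes back from their contact? At the level of the geometry, the 2.5 kcal/mol of electronic energy to distort partner A, the 1.9 kcal/mol of electronic energy to distort partner B and the electronic interaction energy of -13.0 kcal/mol between them add up to the barrier of -8.6 kcal/mol in electronic energy above the separated molecules at B3LYP-D3(BJ)/def2-SVP in the gas phase. The end of the path is also known, with a reaction energy of -69.6 kcal/mol in electronic energy between the separate, relaxed molecules of the two sides at ωB97M-V/def2-TZVP//B3LYP-D3(BJ)/def2-SVP in the gas phase. How high does the saddle point stand at the level of the single-point energies? The calculation gives a barrier of -5.9 kcal/mol in electronic energy above the separated molecules at ωB97M-V/def2-TZVP//B3LYP-D3(BJ)/def2-SVP in the gas phase. As to that height, the blind forecast of 5.0 kcal/mol for the barrier in electronic energy above the separated molecules at ωB97M-V/def2-TZVP//B3LYP-D3(BJ)/def2-SVP in the gas phase lies 10.9 kcal/mol over the calculated value.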